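`c1ccc(O[C:5]2=[CH:3][CH2:7]O[CH2:1]2)cc1>>c1ccc(O[c:5]2[cH:3][cH:7]o[cH:1]2)cc1.[H][H]`

`c1cncc([C:5]2=[CH:3][CH2:7]O[CH2:1]2)c1>>c1cncc(-[c:5]2[cH:3][cH:7]o[cH:1]2)c1.[H][H]`

The two reactions drawn here belong to one class: read from left to right, each is a loss of dihydrogen from a five-membered ring (a 1,4-elimination across the ring).

The single change between the two structures is the group on C5: the phenoxy member carries a phenoxy group there, joined through its ether oxygen, and the 3-pyridyl member carries a 3-pyridyl group, joined through a carbon of the pyridine ring. Each reactant is a dihydrofuran, a five-membered ring of four carbons and one oxygen. Going round the ring from C5, the atoms are C3, C7, the ring oxygen and C1, which is bonded to C5. C5 and C3 share the ring's double bond, and C1 and C7 are saturated carbons, each bonded to the ring oxygen and each bearing two hydrogens. In both members the same bonds change: H1-C1 breaks, C7-H7 breaks and H1-H7 forms. Within the ring, C5-C3 drops to a single bond, and C1-C5 and C3-C7 rise to double bonds. The varied group sits on none of the three bonds that form or break: C5 stands next to C1, which carries H1, and two bonds from C7, which carries H7. The products are dihydrogen and a furan bearing the group on C5: the phenoxy group in the phenoxy member, the 3-pyridyl group in the 3-pyridyl member.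

The kind of energy and the level stay the same throughout: electronic energy, at B3LYP-D3(BJ)/def2-SVP; both members' barriers are counted from the reactant at its lowest located minimum; two barriers that lie 1.0 kcal/mol or less apart count as too close to call; no structure is optimised anew in the solvent model: the geometries are the gas-phase ones. For the phenoxy member the barrier in the gas phase is 52.5 kcal/mol, for the 3-pyridyl member it is 51.4 kcal/mol: the 3-pyridyl member has the lower barrier, by 1.1 kcal/mol. The phenoxy member comes to a barrier of 52.6 kcal/mol in a conductor-like polarizable continuum model of acetonitrile, the 3-pyridyl member to one of 51.7 kcal/mol; the gap, 0.9 kcal/mol, is too close to call. Between the gas phase and the conductor-like model of acetonitrile the two barriers move by +0.1 kcal/mol (the phenoxy member) and +0.3 kcal/mol (the 3-pyridyl member); the gap, the 3-pyridyl member's barrier less the phenoxy member's, goes from -1.1 kcal/mol to -0.9 kcal/mol: a move of 0.2 kcal/mol. Across 213 counted pairs of 178 reactions in this class, the same change of medium moves a barrier by 0.6 kcal/mol in the median and a pair's gap by 0.1 kcal/mol, sizes without sign; eight of ten gaps move by 0.2 kcal/mol or less; 60 of the pairs have a gap that is called in the gas phase: in the conductor-like model of acetonitrile the order is kept in 53 of these, turned round in none and too close to call in 7; this pair is among those counted. For a further pair of this class, the gap in the conductor-like model of acetonitrile is usually found within 0.2 kcal/mol of the gap in the gas phase; a barrier by itself moves by 0.6 kcal/mol in the median, at least twice as far as a gap (0.1 kcal/mol); what is counted is what the change of medium does to a pair's gap, not the error of the continuum model. Worked on this pair: a move of 0.2 kcal/mol, within the allowance of 0.2 kcal/mol; the 3-pyridyl member has the lower barrier in the gas phase; in the conductor-like model of acetonitrile the two are too close to call.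

How often such an estimate holds was counted on some computed cases of the class; for further cases it may hold less often.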